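`C/[N:8]=[C:5](C)/[CH:3]=[C:4](/C)[O:6][C:1](=O)c1ccoc1>>C[N:8](/[C:5](C)=[CH:3]\[C:4](C)=[O:6])[C:1](=O)c1ccoc1`

`CC(C)[C:1](=O)[O:6]/[C:4](C)=[CH:3]\[C:5](C)=[N:8]\C>>CC(C)[C:1](=O)[N:8](C)/[C:5](C)=[CH:3]\[C:4](C)=[O:6]`

Taken from left to right as drawn, the one reaction is a 1,5-shift of an acyl group from oxygen to nitrogen and so is the other.

The 3-furyl member and the isopropyl member differ at a single position, the group on C1: the 3-furyl member has a five-membered furan ring there, bonded to C1 through a ring carbon, and the isopropyl member has a three-carbon group, bonded to C1 through its central carbon. On the left-hand side of each reaction stands an open-chain ester. C1 is its carbonyl carbon, and a single bond joins C1 to O6. O6 is bonded to C4, a double bond joins C4 to C3, C3 is bonded to C5, and a double bond joins C5 to N8, which carries a methyl group. On the right-hand side stands an open-chain amide with a ketone at C4. The bond changes are the same in both reactions. The N8-C1 bond forms and the O6-C1 bond breaks. C5-C3 rises to a double bond, and C4-O6 rises to a double bond. N8-C5 drops to a single bond, and C3-C4 drops to a single bond. The changed group sits on C1 on both sides, directly on an atom whose bonds change: its neighbour C1 is bonded to O6 on the left-hand side and to N8 on the right-hand side.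

Which member has the lower, that is the more negative, reaction energy is said only for differences above 1.0 kcal/mol; structures are not part of the comparison: reactants and products are the gas-phase ones in both media; the four reaction energies are electronic energies, computed at B3LYP-D3(BJ)/def2-SVP; for both members the reaction energy is taken between the reactant and the product, each at its lowest located minimum, right-hand side less left-hand side.

In the gas phase, -10.4 kcal/mol is computed as the reaction energy of the 3-furyl member, -11.3 kcal/mol as that of the isopropyl member; neither is named as the lower, since 0.9 kcal/mol is too close to call.

For the reaction energy in a conductor-like polarizable continuum model of toluene the calculation returns -11.0 kcal/mol for the 3-furyl member and -12.4 kcal/mol for the isopropyl member: a difference of 1.4 kcal/mol, and the isopropyl member lies lower.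

The difference, the isopropyl member's reaction energy less the 3-furyl member's, is itself a reaction energy: that of a formal exchange, the isopropyl member's reaction run forwards and the 3-furyl member's run backwards.

The step from the gas phase to the conductor-like model of toluene changes the reaction energy of the 3-furyl member by -0.6 kcal/mol and that of the isopropyl member by -1.1 kcal/mol; that takes the difference from -0.9 kcal/mol to -1.4 kcal/mol: a change of 0.5 kcal/mol.

The count for this class covers 168 pairs built from 147 reactions: the median sizes are 1.0 kcal/mol for the shift of a reaction energy and 0.6 kcal/mol for the change of a difference; in eight pairs out of ten the change stays at 1.2 kcal/mol or less; a lower member is named in the gas phase in 107 pairs; in the conductor-like model of toluene that member stays lower in 95, gives way in none, and the call is too close in 12; this pair was itself counted.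

For one more pair from the class, carry the difference in the gas phase over unchanged; eight times out of ten the difference in the conductor-like model of toluene lies within 1.2 kcal/mol of that; the lower member stays the lower in 95 of 107 pairs that can be ranked; the 0.6 kcal/mol of a difference compares with 1.0 kcal/mol for a reaction energy on its own: larger, though not double; the accuracy of the continuum model is not what these counts test.

This pair's own difference changes by 0.5 kcal/mol between the two settings, within the rule's 1.2 kcal/mol; and a ranking is possible in the conductor-like model of toluene (the isopropyl member lower) but not in the gas phase.

How often such an estimate holds was counted on some computed cases of the class; for further cases it may hold less often.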